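The forecaster thought of a ring closing on its own when it saw this open chain: `CC[C:9](/[CH:5]=[N:7]/C1CC1)=[N+:4]=[N-:3]>>CC[c:9]1[cH:5][n:7](C2CC2)[n:3][n:4]1`.

The step drawn here, read from left to right, is a ring closure of an alpha-diazoimine to a 1,2,3-triazole.

Reading the drawing from the left, C9 carries the ethyl group and the diazo unit of N4 and N3. C9 is also bonded to C5, and C5 is double-bonded to the imine nitrogen N7, which carries the cyclopropyl group. On the right stands a five-membered ring with three nitrogens side by side. Its ring atoms are C9, C5, N7, N3 and N4. The ethyl group stays on C9 and the cyclopropyl group stays on N7. The one bond drawn as new is N7-N3.

The forecaster reasoned that the lone pair on N7 would reach for N3, the electrophilic end of the diazo unit. It pictured a pericyclic type of process in which the new sigma bond would form as the pi electrons of the chain reorganized. The forecaster judged such a closure to be easy, since the chain should already be polarized in the right sense. The forecaster judged the ethyl and cyclopropyl groups to be spectators. The main cost should be bending the linear diazo unit at N4 and turning about the C5-C9 bond, and that cost should fix the barrier. The forecaster guessed a figure for the barrier from that cost. The strong energy gain on reaching the ring should pull the saddle point toward the start of the path, while the pericyclic character should keep it from sitting very close to the start. The forecaster concluded that the transition state would be central. It expected a stretched N7-N3 at that point and guessed a distance for it.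

Now to the calculation. The setting, unless another is named: electronic energy, ωB97M-V/def2-TZVP//B3LYP-D3(BJ)/def2-SVP, the gas phase, with a barrier measured from the reactant at its lowest located minimum. The path runs in one stage. For the ring closure the calculation gives a barrier that comes to 11.2 kcal/mol above the reactant at its lowest located minimum, in electronic energy at ωB97M-V/def2-TZVP//B3LYP-D3(BJ)/def2-SVP in the gas phase. The blind forecast of 12.0 kcal/mol for the barrier in electronic energy above the reactant at its lowest located minimum at ωB97M-V/def2-TZVP//B3LYP-D3(BJ)/def2-SVP in the gas phase proved 0.8 kcal/mol too high, which counts as a hit. Past the saddle point comes a reaction energy that comes to -25.2 kcal/mol between the reactant and the product, each at its lowest located minimum, in electronic energy at ωB97M-V/def2-TZVP//B3LYP-D3(BJ)/def2-SVP in the gas phase.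

Next comes the new bond itself. The optimised saddle point has N7-N3 measuring 2.24 Å at the transition state. The forecast of 2.05 Å for N7-N3 proved 0.19 Å too short. The finished ring has N7-N3 measuring 1.34 Å at the product end of the path.

Bond orders and charges give the electronic side of the same structure. Charges are IAO charges and bond orders are Wiberg bond orders in the IAO basis, at B3LYP-D3(BJ)/def2-SVP. The saddle point has N7-N3 with a bond order of 0.33 at the transition state. Around the rest of the forming ring come C5-C9 with a bond order of 1.19, N7-C5 with a bond order of 1.69 and N4-N3 with a bond order of 2.17. The two ends of the new bond start with -0.30 e on N7 at the reactant end of the path and -0.10 e on N3. At the saddle point they carry -0.25 e on N7 at the transition state and -0.07 e on N3.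

How far along the path does this structure stand? N7-N3 stands at 22% of its change in bond order. The blind forecast that the transition state would be central does not hold: the saddle point is early.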